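Seen cold, the structures are these: `O=C1N(CCN(C1)C(=O)c1nc2n([c:1]1[Cl:3])c(c(s2)Cl)C1CC1)C1CCCC1.c1[c:8]([O-:5])ccc(c1)F>>c1(C2CC2)n2[c:1](c(C(N3CCN(C(=O)C3)C3CCCC3)=O)nc2sc1Cl)[O:5][c:8]1ccc(cc1)F.[Cl-:3]`. The forecaster thought that a five-membered, nitrogen-rich ring should be fairly electron-rich and a modest electrophile. It reasoned that the bridgehead nitrogen should pull electrons from C1 and, mistakenly, that the ring imine nitrogen could share charge, though resonance after attack at C1 puts charge on the carbons flanking that nitrogen instead. The forecaster argued that charge built up by attack at C1 would land on the neighbouring carbon and that the amide carbonyl could spread it. The amide was expected to be a weaker acceptor than a nitro or ester group, so the forecaster judged the activation moderate. The forecaster reasoned that the delocalised phenoxide would gain less on addition than a simple alkoxide, and it expected no long-lived addition intermediate. C1-O5 should form as C1-Cl3 stretches in one largely concerted displacement.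

The forecaster argued that ion-dipole attraction between the partners should raise the barrier because some of that binding would be lost. It mistakenly took chloride, in fact a much weaker base, to be about as stable as the phenoxide, and so reasoned that the step should be only modestly exothermic. The transition state should then sit roughly central between reactants and products. The forecaster pictured C1-O5 in the transition state as bonding but long, with C1-Cl3 clearly stretched. The forecaster fixed one figure for the barrier and one length for each of these two bonds.

The change drawn is an attack of an anion on an aromatic carbon that carries a halogen. Behind both energies and geometries stands the neural network potential OrbMol v2. Numbers mean gas-phase electronic energy, measured from the complex of both partners, unless said otherwise.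

For the height of the step, the calculation arrives at a barrier that comes to 13.1 kcal/mol. The blind guess of 16.0 kcal/mol for the barrier came out 2.9 kcal/mol too high. The balance of the step as a whole is a reaction energy that comes to -21.4 kcal/mol from the first minimum to the last, where the products stay together as one complex. At this level, and between these minima, the step is more exothermic than the forecaster expected. The path was traced from one starting conformer.

Now the structure of the saddle point. Charges and Wiberg bond orders were computed with GFN2-xTB. The 4-fluorophenoxide has given up charge at the transition state, and the substrate has taken up charge at the transition state. The optimised structure carries C1-O5 with a bond order of 0.47 in the transition state, beside C1-Cl3 with a bond order of 0.93 and C8-O5 with a bond order of 1.17.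

The new bond appears as C1-O5 at 1.35 Å in the path's last minimum. Set beside it stands C1-O5 at 1.80 Å at the saddle point. The guess of 1.90 Å for C1-O5 came out 0.10 Å too long.

The bond to chlorine appears as C1-Cl3 at 1.69 Å at the path's reactant end. Next to that comes C1-Cl3 at 1.77 Å at the saddle point. The forecast of 2.05 Å for C1-Cl3 was 0.28 Å too long. The potential was trained to match ωB97M-V with def2-TZVPD. The energy of the saddle point was lowered by three tenths of a kcal/mol, to agree with DFT on steps of this kind.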